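In `c1cc(/[N:9]=[CH:6]/[C:3]2=[C:7]([CH3:8])CCC2)ccn1>>c1cc([NH:9]/[CH:6]=[C:3]2/CCC[C:7]2=[CH2:8])ccn1`, the reactant carries a pyridine ring on N9 and a methyl group, C8, on the alkene carbon C7. As drawn, from left to right, this step is a [1,5] sigmatropic shift of hydrogen from a methyl group, cis to the imine carbon and facing the lone pair of nitrogen, to the nitrogen of a 1-azadiene, giving a dienamine. On the left stands `[CH3:8][C:7]1=[C:3](/[CH:6]=[N:9]/c2ccncc2)CCC1`, an imine of a pyridine amine, with its ring nitrogen para to the carbon that bears N9. The imine carbon C6 bears one hydrogen and is joined to C3, the partner of C7 in the alkene. C3 and C7 are neighbours in a five-membered carbon ring. The methyl carbon C8 carries three hydrogens, and H8 is one of them. On the right stands `[CH2:8]=[C:7]1CCC/[C:3]1=[CH:6]/[NH:9]c1ccncc1`, a secondary amine, in which N9 bears the former H8. H8-N9 is the new bond on the product side, and H8-C8 is gone. C8 now carries two hydrogens and forms a methylene end on C7: C8-C7 rises to a double bond. C7-C3 drops to a single bond. C3-C6 rises to a double bond, and C6-N9 drops to a single bond. The carbon ring of the product has two neighbouring ring carbons, C3 and C7, each with a double bond to a carbon outside the ring. No heavy atom joins or leaves either side of the drawing, and the product is an isomer of the reactant. The class is one in which one molecule becomes another; a single level serves throughout, B3LYP-D3(BJ)/def2-SVP in the gas phase, for geometries and harmonic frequencies too; for both reaction energies the reactant side's energy is taken off the product side's: a difference between the reactant and the product, each at its lowest located minimum. This step has an electronic reaction energy of 1.4 kcal/mol; with zero-point energy it stands at 2.5 kcal/mol: a correction of +1.1 kcal/mol. Zero-point energy is what vibrations hold even at absolute zero; no molecule is gained or lost here, so the correction reflects stiffer or softer vibrations, not more or fewer of them. Whatever the class, over 14,077 computed steps in which one molecule becomes another, the largest with 26 non-hydrogen atoms, 0.0 kcal/mol is the median correction, and from -0.9 kcal/mol to +1.8 kcal/mol lie four in five; for any such step of a class not counted here the electronic reaction energy stands as the estimate; margin 1.8 kcal/mol. +0.9 kcal/mol is the median correction of 71 counted steps of this one class; four in five of them lie from +0.8 kcal/mol to +1.2 kcal/mol; the step told here stands inside that range. The class's rule gives a further step's reaction energy with zero-point energy as its electronic reaction energy plus 0.9 kcal/mol, give or take 0.3 kcal/mol, that range's farthest reach from its median; neither margin says how accurate a reaction energy is at this level: each measures the spread of the correction. This step by the coarser rule: 1.4 kcal/mol unchanged, against 2.5 kcal/mol from the calculation, a gap of 1.1 kcal/mol, inside that rule's margin of 1.8 kcal/mol. With the class's median instead, 1.4 kcal/mol plus 0.9 kcal/mol makes 2.3 kcal/mol, 0.2 kcal/mol away from the computed 2.5 kcal/mol, inside the class's margin of 0.3 kcal/mol; here the class's rule comes nearer.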